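`COC[N:3]=[N+:4]=[N-:8].N#CC[CH:9]=[CH2:7]>>COC[N:3]1[N:4]=[N:8][CH2:7][C@H:9]1CC#N`

`Fc1ccc([N:3]=[N+:4]=[N-:8])cc1.N#CC[CH:9]=[CH2:7]>>N#CC[C@H:9]1[N:3](c2ccc(F)cc2)[N:4]=[N:8][CH2:7]1`

The pair shown is made of two reactions of a single class: each time, from left to right as drawn, a 1,3-dipolar cycloaddition of an azide to an alkene.

The single change between the two structures is the group on N3: a methoxymethyl group in the methoxymethyl member, a 4-fluorophenyl group in the 4-fluorophenyl member. On the left-hand side of each reaction stand two separate molecules. One is the azide, a chain of three nitrogens, N3, N4 and N8, with a formal positive charge on N4 and a formal negative charge on N8. The other is the alkene, the same molecule in both members: its double bond joins C9 and C7, C7 is a terminal methylene, and C9 carries a methylene that bears the cyano group. On the right-hand side of each reaction stands one molecule, a ring of five atoms in the sequence N3, N4, N8, C7, C9, with no formal charges. The right-hand side has two bonds that the left-hand side lacks: N3-C9 forms, and N8-C7 forms. N3-N4 drops to a single bond, and C9-C7 drops to a single bond. No pair of atoms bonded on the left-hand side is parted on the right-hand side. The changed group sits directly on N3, an atom whose bonds change. On the left-hand side it stands at the end of the nitrogen chain; on the right-hand side it stands on the ring nitrogen N3, outside the ring. The methoxymethyl group joins N3 through its methylene carbon, with the oxygen next along and the methyl beyond it. The 4-fluorophenyl group joins N3 through a ring carbon, and its fluorine sits on the carbon opposite.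

Either member's reaction energy is a difference between the separate, relaxed molecules of the two sides: right-hand side less left-hand side; neither the kind of energy nor the medium changes: each number is an electronic reaction energy in the gas phase; reactants and products keep the structures optimised at B3LYP-D3(BJ)/def2-SVP, at whichever level their energy is computed; two reaction energies within 1.0 kcal/mol of each other are too close to call; otherwise the more negative one is named as the lower.

At B3LYP-D3(BJ)/def2-SVP the reaction energy of the methoxymethyl member is -31.6 kcal/mol and that of the 4-fluorophenyl member -27.8 kcal/mol; the methoxymethyl member's reaction energy is the lower of the two, by 3.8 kcal/mol.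

At ωB97M-V/def2-TZVP, -32.7 kcal/mol is computed as the reaction energy of the methoxymethyl member, -30.4 kcal/mol as that of the 4-fluorophenyl member; the methoxymethyl member's reaction energy is the lower of the two, by 2.3 kcal/mol.

The 4-fluorophenyl member's reaction energy less the methoxymethyl member's equals the energy of an exchange on paper, in which the 4-fluorophenyl member's reaction runs forwards and the methoxymethyl member's backwards.

The step from B3LYP-D3(BJ)/def2-SVP to ωB97M-V/def2-TZVP changes the reaction energy of the methoxymethyl member by -1.1 kcal/mol and that of the 4-fluorophenyl member by -2.6 kcal/mol; that takes the difference from +3.8 kcal/mol to +2.3 kcal/mol: a change of 1.5 kcal/mol.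

The count for this class covers 837 pairs built from 758 reactions: the median sizes are 2.8 kcal/mol for the shift of a reaction energy and 0.4 kcal/mol for the change of a difference; in eight pairs out of ten the change stays at 1.0 kcal/mol or less; 574 pairs can be ranked at B3LYP-D3(BJ)/def2-SVP, and at ωB97M-V/def2-TZVP the ranking is unchanged in 482, reversed in 3 and lost, as too close, in 89; this pair was itself counted for the class.

Given a further pair from this class, estimate the difference at ωB97M-V/def2-TZVP by the one at B3LYP-D3(BJ)/def2-SVP; eight times out of ten the two lie within 1.0 kcal/mol; the ranking is kept in 482 of 574 ranked pairs; one reaction energy alone shifts by 2.8 kcal/mol in the median, at least double the 0.4 kcal/mol of a difference; the 1.0 kcal/mol reflects how the differences scatter, not how accurate either level is.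

Held against that rule, this pair's difference changes by 1.5 kcal/mol, outside the rule's 1.0 kcal/mol; the methoxymethyl member stays the lower member, at B3LYP-D3(BJ)/def2-SVP and at ωB97M-V/def2-TZVP.

How often such an estimate holds was counted on some computed cases of the class; for further cases it may hold less often.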